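In the reaction `[CH:4]#[N+:2][NH-:3].C[C:1]#[C:8]c1ccc(C#N)cc1>>C[c:1]1[cH:4][n:2][nH:3][c:8]1-c1ccc(C#N)cc1`, the three-atom partner `C#[N+][NH-]` meets the alkyne `C[C:1]#[C:8]c1ccc(C#N)cc1`. The triple bond of this alkyne runs between C1, which carries a methyl group, and C8, which carries the 4-cyanophenyl ring. The second reaction, `[CH:4]#[N+:2][NH-:3].COC(=O)C[C:8]#[C:1]C>>COC(=O)C[c:8]1[nH:3][n:2][cH:4][c:1]1C`, keeps the three-atom partner and the methyl group on C1, and it puts a (methoxycarbonyl)methyl group on C8. The one change therefore sits on an atom that gains a bond. Two bonds form, C4-C1 and N3-C8. The ring of the product `C[c:1]1[cH:4][n:2][nH:3][c:8]1-c1ccc(C#N)cc1` has five atoms: C1, C4, N2, N3 and C8. In the 4-cyanophenyl group, the aryl ring is attached directly to C8, with the cyano group para on that ring. In the (methoxycarbonyl)methyl group, a methylene carbon stands between C8 and the ester group.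

The forecaster assumed that the three-atom partner would supply electrons through C4 and that negative charge would build on C8. The group on C8 should then decide how well that charge is accommodated. The forecaster expected the methylene carbon to insulate the ester group from the triple bond. That alkyne should then behave as an essentially unactivated one. The forecaster reasoned that conjugation with the aryl ring and the pull of the cyano group would lower the accepting orbital of the other alkyne. It reasoned that the ring would also spread the developing charge onto the cyano group. The forecaster expected a lower barrier for the 4-cyanophenyl member and put a definite figure on the gap.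

Here the level is ωB97M-V/def2-TZVP//B3LYP-D3(BJ)/def2-SVP in the gas phase, energies are told in electronic energy and a barrier is measured from the complex of the two partners, save where something else is named. The blind forecast that the 4-cyanophenyl member would have the lower barrier holds: the barrier in electronic energy above the complex of the two partners at ωB97M-V/def2-TZVP//B3LYP-D3(BJ)/def2-SVP in the gas phase for the 4-cyanophenyl member, 14.3 kcal/mol, is lower than that for the (methoxycarbonyl)methyl member, 16.2 kcal/mol. Now the size of the gap. The blind forecast of 4.0 kcal/mol for the gap by which the 4-cyanophenyl member would lie below the other, both barriers taken in electronic energy above the complex of the two partners at ωB97M-V/def2-TZVP//B3LYP-D3(BJ)/def2-SVP in the gas phase, came out 2.1 kcal/mol too large. From one member to the other, the barrier in electronic energy above the complex of the two partners at ωB97M-V/def2-TZVP//B3LYP-D3(BJ)/def2-SVP in the gas phase of the 4-cyanophenyl member lies 1.9 kcal/mol below that of the (methoxycarbonyl)methyl member. The 4-cyanophenyl member shows a 13.2 kcal/mol barrier in electronic energy above the complex of the two partners at B3LYP-D3(BJ)/def2-SVP in the gas phase for the 4-cyanophenyl member. The (methoxycarbonyl)methyl member shows a 15.2 kcal/mol barrier in electronic energy above the complex of the two partners at B3LYP-D3(BJ)/def2-SVP in the gas phase for the (methoxycarbonyl)methyl member.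

In each member the reacting atoms form a ring of five atoms at the transition state. Bond orders are Wiberg bond orders in the IAO basis, at B3LYP-D3(BJ)/def2-SVP. The transition state is early in both members. Next comes the bond at the changed atom. N3-C8 at the transition state of the (methoxycarbonyl)methyl member, 2.34 Å, is shorter than that bond at the transition state of the 4-cyanophenyl member, 2.50 Å. At C1, the other end of the triple bond, C4-C1 at the transition state of the 4-cyanophenyl member, 2.27 Å, is shorter than that bond at the transition state of the (methoxycarbonyl)methyl member, 2.36 Å. Within the (methoxycarbonyl)methyl member, C4-C1 and N3-C8 are about equally far along at the transition state of the (methoxycarbonyl)methyl member. Across the pair, the two members are about the same in the share of its change in bond order that C4-C1 has made and the share of its change in bond order that N3-C8 has made, all at the transition state. At the end of the path, the reaction energy in electronic energy between the minima at the two ends of the path at ωB97M-V/def2-TZVP//B3LYP-D3(BJ)/def2-SVP in the gas phase for the (methoxycarbonyl)methyl member, -104.3 kcal/mol, and that for the 4-cyanophenyl member, -103.5 kcal/mol, are about the same.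

Does the C4-C1 distance at the transition state go along with the barrier here?

In this pair the lower barrier in electronic energy above the complex of the two partners at ωB97M-V/def2-TZVP//B3LYP-D3(BJ)/def2-SVP in the gas phase goes with the shorter C4-C1 distance at the transition state.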